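I start with the drawing: `[cH:8]1[cH:11][n:1][n:7][cH:10][n:4]1.CO/[CH:6]=[CH:3]/C=O>>CO[C@H:6]1[C@@H:10]2[N:7]=[N:1][C@@H:11]([CH:8]=[N:4]2)[C@@H:3]1C=O`. C6 carries the methoxy group. C3 carries the aldehyde group. In the six-membered azine ring, C10 sits between N7 and N4, and C11 sits between C8 and N1.

As drawn, from left to right, this step is a Diels-Alder reaction of an azine with an alkene or allene.

Two bonds form: C11-C3 and C10-C6. C3-C6 drops to a single bond. N1-N7 rises to a double bond. C8-N4 rises to a double bond.

Now the height of the climb. From the structures, the forecaster reasoned that three ring nitrogens would make the azine a good acceptor. It reasoned that the aldehyde would weaken the alkene as a donor and would lift the barrier somewhat.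

Now the product side. The forecaster argued that two new sigma bonds in place of two pi bonds would favour the adduct. It thought that the stabilisation of the ring and the conjugation of the methoxy and aldehyde groups would be lost. It expected the bridged bicycle to cost energy as well. It expected the adduct to end below the separated molecules by a limited margin.

Before any number I fix the convention: unless something else is named, barriers are counted from the separated molecules and given in electronic energy, in the gas phase, at ωB97M-V/def2-TZVP//B3LYP-D3(BJ)/def2-SVP. The calculation gives a 28.4 kcal/mol barrier in electronic energy above the separated molecules at ωB97M-V/def2-TZVP//B3LYP-D3(BJ)/def2-SVP in the gas phase. The blind forecast of 24.0 kcal/mol for the barrier in electronic energy above the separated molecules at ωB97M-V/def2-TZVP//B3LYP-D3(BJ)/def2-SVP in the gas phase was 4.4 kcal/mol too low.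

I stay with the separated molecules and change the kind of energy. Zero-point energy is the vibrational energy that a molecule retains in its lowest vibrational state. With that term I reach a 29.4 kcal/mol barrier in electronic energy with zero-point energy above the separated molecules at ωB97M-V/def2-TZVP//B3LYP-D3(BJ)/def2-SVP in the gas phase. Next I take a 28.7 kcal/mol barrier in enthalpy above the separated molecules at ωB97M-V/def2-TZVP//B3LYP-D3(BJ)/def2-SVP in the gas phase. Free energy comes after that, as a 42.5 kcal/mol barrier in free energy (harmonic, 1 atm) above the separated molecules at ωB97M-V/def2-TZVP//B3LYP-D3(BJ)/def2-SVP in the gas phase. Changing the treatment of the low modes gives a 43.0 kcal/mol barrier in free energy (low modes after Grimme, 1 atm) above the separated molecules at ωB97M-V/def2-TZVP//B3LYP-D3(BJ)/def2-SVP in the gas phase. The standard state is my last switch, and I land on a 41.1 kcal/mol barrier in free energy (low modes after Grimme, 1 M) above the separated molecules at ωB97M-V/def2-TZVP//B3LYP-D3(BJ)/def2-SVP in the gas phase.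

Now the other zero: the complex of the two partners. From there the calculation has a 34.7 kcal/mol barrier in electronic energy above the complex of the two partners at ωB97M-V/def2-TZVP//B3LYP-D3(BJ)/def2-SVP in the gas phase. In free energy that same zero carries a 36.6 kcal/mol barrier in free energy (low modes after Grimme, 1 M) above the complex of the two partners at ωB97M-V/def2-TZVP//B3LYP-D3(BJ)/def2-SVP in the gas phase. Counted from the complex of the two partners the barrier in electronic energy at B3LYP-D3(BJ)/def2-SVP in the gas phase is 8.2 kcal/mol higher than counted from the separated molecules. One caution: in a basis of this size each partner borrows the other's basis functions once the two are close, which lowers the complex and the transition state by a few kcal/mol against the separated molecules (basis-set superposition).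

Now where the step leads. The step ends at a reaction energy of -7.2 kcal/mol in electronic energy between the separate, relaxed molecules of the two sides at ωB97M-V/def2-TZVP//B3LYP-D3(BJ)/def2-SVP in the gas phase. On that figure, the blind forecast of -12.0 kcal/mol for the reaction energy in electronic energy between the separate, relaxed molecules of the two sides at ωB97M-V/def2-TZVP//B3LYP-D3(BJ)/def2-SVP in the gas phase was 4.8 kcal/mol too low. The path has a reaction energy of 1.9 kcal/mol in electronic energy between the minima at the two ends of the path at ωB97M-V/def2-TZVP//B3LYP-D3(BJ)/def2-SVP in the gas phase. I note a reaction energy of 8.5 kcal/mol in electronic energy between the minima at the two ends of the path at B3LYP-D3(BJ)/def2-SVP in the gas phase.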